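One bond has to be made and one broken in `C/[N:9]=[C:7](\c1ccc(F)cc1)[O:2][c:1]1ccccc1>>C[N:9]([C:7](c1ccc(F)cc1)=[O:2])[c:1]1ccccc1`: C1-N9 forms and C1-O2 breaks. C1 is a ring carbon of the phenyl group, and on the left of the arrow it is attached to O2. O2 is attached in turn to C7, the carbon that carries the fluorophenyl group and stands in a double bond to N9. N9 carries a methyl group and, as drawn, has no bond to the phenyl group. O2 and N9 are thus two neighbours of one carbon, and the phenyl group passes from the one to the other. The new bond forms at C1 itself, the very carbon that gives up O2. C7 has to keep its valence, and the two bonds to it change order: O2-C7 rises to a double bond, and C7-N9 drops to a single bond. No atom enters or leaves, so the aryl imidate on the left and the tertiary amide on the right are isomers. In the product N9 bears three carbon groups: the methyl group, the phenyl group through C1, and the carbonyl carbon C7. Both aromatic rings come through unchanged as drawn. What remains to ask is how high the saddle point between the two structures lies.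

Energies are electronic, at B3LYP-D3(BJ)/def2-SVP; the barrier is counted from the minimum at the reactant end of the path; each number in a solvent rests on single points at the gas-phase geometries and is set against the gas phase; 0.5 kcal/mol or less counts as about the same. For the passage of the phenyl group from O2 to N9, the calculation finds a barrier of 39.4 kcal/mol in the gas phase. The saddle point links the structure with C1 on O2 to the structure with C1 on N9. The conductor-like model lowers the barrier by 1.5 kcal/mol in acetonitrile and lowers it by 0.8 kcal/mol in toluene. At both ends of the step the methyl group stays on N9 and the fluorophenyl group stays on C7. SMD lowers the barrier by 2.1 kcal/mol in acetonitrile and lowers it by 1.5 kcal/mol in toluene. The two continuum models part most for toluene: SMD gives a barrier 0.7 kcal/mol lower than the conductor-like model. The charges are IAO charges. The labelled atoms are C1, the phenyl ring carbon; O2, the oxygen; C7, the carbon bearing the fluorophenyl group; and N9, the nitrogen bearing the methyl group: C1-N9 forms, C1-O2 breaks, O2-C7 rises to a double bond and C7-N9 drops to a single bond. At the transition state the labelled atoms bear about as much charge, signs aside, as at the reactant end of the path. Of every 100 steps computed alike whose labelled atoms bear about as much charge, signs aside, at the transition state, acetonitrile in the conductor-like model lowers the barrier in 46, leaves it about the same in 36 and raises it in 18: this step is one of the 46 with the lower barrier; in SMD acetonitrile lowers this step's barrier.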